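`C[c:2]1[cH:1]o[c:5](O)[cH:8]1`

Let us start with the bonds, and you can follow them by their labels. One bond forms: C5-C1 is the new bond. Take `C[c:2]1[cH:1]o[c:5](O)[cH:8]1` and look at the ring as drawn: five atoms, one of them oxygen, with the hydroxyl group on C5 and the methyl group on C2. What lies between C5 and C1 in that ring? The oxygen, which is bonded to both. So when C5-C1 closes, these two carbons and the oxygen make a small ring of their own in `C[C:2]1=[CH:8][C:5]2(O)O[CH:1]21`, joined to a carbon ring through that same bond.

What happens to the other ring bonds? C5-C8 drops to a single bond. C2-C8 rises to a double bond. C2-C1 drops to a single bond. The methyl group stays on C2 and the hydroxyl group stays on C5 throughout. At the saddle point the reacting atoms C1 and C5 form a ring of three atoms with the bridging oxygen.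

Now you need an energy, and an energy always belongs to some level. Here is the convention for today: unless something else is named, an energy here is an electronic energy at B3LYP-D3(BJ)/def2-SVP in the gas phase, and a barrier is counted from the minimum at the reactant end of the path. The saddle point and both minima were optimised at that level, and every other level is a single point on those structures.

How high is the climb at the geometry's own level? The calculation finds a barrier in electronic energy above the minimum at the reactant end of the path at B3LYP-D3(BJ)/def2-SVP in the gas phase that comes to 92.3 kcal/mol. And where does the path end? The product minimum corresponds to a reaction energy of 68.3 kcal/mol in electronic energy between the minima at the two ends of the path at B3LYP-D3(BJ)/def2-SVP in the gas phase.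

What does the number do when you leave out the dispersion correction? You then get a barrier in electronic energy above the minimum at the reactant end of the path at B3LYP/def2-SVP//B3LYP-D3(BJ)/def2-SVP in the gas phase that comes to 92.0 kcal/mol, along with a reaction energy of 67.8 kcal/mol in electronic energy between the minima at the two ends of the path at B3LYP/def2-SVP//B3LYP-D3(BJ)/def2-SVP in the gas phase. On the size of that correction, at B3LYP-D3(BJ)/def2-SVP, in electronic energy, the D3(BJ) dispersion term moves the barrier, counted from the minimum at the reactant end of the path, by 0.3 kcal/mol, which counts as about the same.

Next level, please. How high is the same saddle point there? The single points yield a barrier in electronic energy above the minimum at the reactant end of the path at M06-2X/def2-TZVP//B3LYP-D3(BJ)/def2-SVP in the gas phase that comes to 90.4 kcal/mol. For the two ends of the path they yield a reaction energy of 63.9 kcal/mol in electronic energy between the minima at the two ends of the path at M06-2X/def2-TZVP//B3LYP-D3(BJ)/def2-SVP in the gas phase. Which way does the barrier move against the geometry's own level? In the calculation, going from B3LYP-D3(BJ)/def2-SVP to M06-2X/def2-TZVP//B3LYP-D3(BJ)/def2-SVP, in electronic energy in the gas phase, lowers the barrier, counted from the minimum at the reactant end of the path, by 1.9 kcal/mol.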